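`C[CH:7]=[C:5]=O.COC(OC)[CH:1]=[O:2]`

Start with the drawings in front of you. On C1, the carbonyl carbon of each aldehyde, sits the group that varies: dimethoxymethyl in `COC([CH:1]=[O:2])OC`, 3,5-difluorophenyl in `[O:2]=[CH:1]c1cc(F)cc(F)c1`. O2 is the carbonyl oxygen right beside it. The partner in both reactions is `C[CH:7]=[C:5]=O`, a ketene with a methyl group on C7 and with C5 as its central carbon. Where does the change sit? Right on a reacting atom: C7-C1 forms and C5-O2 forms, while C7-C5 and C1-O2 each drop to a single bond. Each product is a four-membered lactone.

What might you guess from the structures alone? The forecaster reasoned that the ring on C1 conjugates with the carbonyl and that part of this conjugation must go as C1 turns tetrahedral. The forecaster thought the two fluorines would make C1 a somewhat better acceptor but would not make up for that penalty. The forecaster expected the saturated acetal carbon to have no conjugation to lose, and it reasoned that the two oxygens would leave C1 receptive to C7. The forecaster expected the dimethoxymethyl member to have the lower barrier, and it guessed at the size of the gap as well.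

Energies are given in electronic energy at ωB97M-V/def2-TZVP//B3LYP-D3(BJ)/def2-SVP in the gas phase, unless something else is named, and a barrier is counted from the separated molecules. The blind forecast that the dimethoxymethyl member would have the lower barrier holds: the barrier in electronic energy above the separated molecules at ωB97M-V/def2-TZVP//B3LYP-D3(BJ)/def2-SVP in the gas phase for the dimethoxymethyl member, 20.7 kcal/mol, is lower than that for the 3,5-difluorophenyl member, 22.7 kcal/mol. As for the size of the difference, the blind forecast of 2.0 kcal/mol for the gap by which the dimethoxymethyl member would lie below the other, both barriers taken in electronic energy above the separated molecules at ωB97M-V/def2-TZVP//B3LYP-D3(BJ)/def2-SVP in the gas phase, came out exactly right, which counts as a hit. In the calculation, the barrier in electronic energy above the separated molecules at ωB97M-V/def2-TZVP//B3LYP-D3(BJ)/def2-SVP in the gas phase of the dimethoxymethyl member lies 2.0 kcal/mol below that of the 3,5-difluorophenyl member.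

Now you go to the transition states. Bond orders are Wiberg bond orders in the IAO basis, at B3LYP-D3(BJ)/def2-SVP. The group stands on C1. The bond to ask about next is C7-C1. How long is it at the saddle point? C7-C1 at the transition state of the 3,5-difluorophenyl member, 2.55 Å, is longer than that bond at the transition state of the dimethoxymethyl member, 2.27 Å. And how far has it come? The share of its change in bond order that C7-C1 has made at the transition state of the 3,5-difluorophenyl member, 25%, is smaller than that at the transition state of the dimethoxymethyl member, 33%.

Then turn to the other forming bond, C5-O2. C5-O2 at the transition state of the 3,5-difluorophenyl member, 1.64 Å, is shorter than that bond at the transition state of the dimethoxymethyl member, 1.85 Å, and the share of its change in bond order that C5-O2 has made at the transition state of the dimethoxymethyl member, 37%, is smaller than that at the transition state of the 3,5-difluorophenyl member, 54%.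

How do the two bonds stand against each other within each member? At the transition state of the 3,5-difluorophenyl member, C5-O2 is further along than C7-C1, while at the transition state of the dimethoxymethyl member, C5-O2 and C7-C1 are about equally far along. Where on the path do you find these structures? The transition state is early in both members.

Where does the step end? The reaction energy in electronic energy between the separate, relaxed molecules of the two sides at ωB97M-V/def2-TZVP//B3LYP-D3(BJ)/def2-SVP in the gas phase for the dimethoxymethyl member, -39.3 kcal/mol, is lower than that for the 3,5-difluorophenyl member, -32.4 kcal/mol. Computed a second way, the barrier in electronic energy above the separated molecules at B3LYP-D3(BJ)/def2-SVP in the gas phase for the 3,5-difluorophenyl member, 16.1 kcal/mol, and that for the dimethoxymethyl member, 16.7 kcal/mol, are about the same.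

Does the C5-O2 distance at the transition state go along with the barrier here?

In this pair the lower barrier in electronic energy above the separated molecules at ωB97M-V/def2-TZVP//B3LYP-D3(BJ)/def2-SVP in the gas phase goes with the longer C5-O2 distance at the transition state.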